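I start with the drawing. The alkene is `C/[CH:8]=[CH:5]/c1cccc(C#N)c1`. Its two carbons are C8 and C5. C8 carries a methyl group. C5 carries a benzene ring, and that ring bears a cyano group meta to C5. The double bond is drawn trans. The second reactant is `C[C:9](=[O:10])[O:4][OH:7]`. O7 carries H7 and is joined to O4. O4 sits on C9. C9 also holds O10 as its carbonyl oxygen, and a methyl group.

With labels, the whole step is `C/[CH:8]=[CH:5]/c1cccc(C#N)c1.C[C:9](=[O:10])[O:4][OH:7]>>C[C@H:8]1[C@H:5](c2cccc(C#N)c2)[O:7]1.C[C:9]([OH:10])=[O:4]`.

The step drawn here, read from left to right, is an epoxidation of an alkene by a peracid (the Prilezhaev reaction).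

I count the changes. Three bonds form: C8-O7, C5-O7 and H7-O10. Two bonds break: O7-H7 and O7-O4. So O7 leaves the peracid and ends up bridging C8 and C5, while H7 goes to O10. C8-C5 drops to a single bond. C9-O10 drops to a single bond as well. O4-C9 rises to a double bond. One product is `C[C@@H]1O[C@H]1c1cccc(C#N)c1`, and its new ring has three members. The other is `CC(=O)O`.

I fix my terms now. Energies are given in electronic energy at B3LYP-D3(BJ)/def2-SVP in the gas phase and a barrier is counted from the complex of the two partners, unless something else is named. Also, by bond order is meant the Wiberg bond order in the IAO basis.

Now I can walk along the path. Where does the transition state lie? The transition state is reached at 35% of the stretch of the path in which the bonds change.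

I stop there and read O7 against C8, C5, O4 and H7. At 35% of the stretch of the path in which the bonds change, the electronic energy at B3LYP-D3(BJ)/def2-SVP in the gas phase is 18.6 kcal/mol above the complex of the two partners, with C8-O7 at 1.96 Å (bond order 0.36), C5-O7 at 2.24 Å (0.22), H7-O10 at 1.64 Å (0.15), O7-H7 at 1.01 Å (0.72), O7-O4 at 1.83 Å (0.52).

How high is the barrier? The climb comes out as an 18.6 kcal/mol barrier at B3LYP-D3(BJ)/def2-SVP in the gas phase, in electronic energy, above the complex of the two partners. Right beside it stands a 28.5 kcal/mol barrier at ωB97M-V/def2-TZVP//B3LYP-D3(BJ)/def2-SVP in the gas phase, in electronic energy, above the complex of the two partners.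

Is this transition state early or late? Early or late is judged here by the bond orders: on average the several forming and breaking bonds have come 27% of their way at the transition state (early under 40%, late over 60%), which makes it early; the place on the way, in per cent of the stretch, is a second measure.

Which of the two bonds to O7, C8-O7 or C5-O7, has come further at the transition state? At the transition state, C5-O7 is less advanced than C8-O7.

Do the bonds change together or one after the other? Along the path C5-O7 lags behind C8-O7. Along the path O7-O4 changes before O7-H7. For the transfer of H7, along the path H7-O10 and O7-H7 change together. Along the path the bonds change in one stage.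

Next I read O7-H7, H7-O10 and C5-O7 once more. At 74% of the stretch of the path in which the bonds change, the electronic energy at B3LYP-D3(BJ)/def2-SVP in the gas phase is 1.3 kcal/mol above the complex of the two partners, with C8-O7 at 1.50 Å (bond order 0.84), C5-O7 at 1.93 Å (0.49), H7-O10 at 1.49 Å (0.28), O7-H7 at 1.11 Å (0.57), O7-O4 at 2.21 Å (0.11).

At 74% of that stretch the path is not yet at its end: the energy there lies 55.6 kcal/mol above the minimum at the product end of the path. The step has a reaction energy of -54.3 kcal/mol at B3LYP-D3(BJ)/def2-SVP in the gas phase, in electronic energy, between the minima at the two ends of the path.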